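What sits at the reacting atoms of `COC(=O)c1ccc([C@H:9]([CH:6]=[CH2:8])[S:5][C:1]#[N:7])cc1>>COC(=O)c1ccc(/[CH:9]=[CH:6]/[CH2:8][N:7]=[C:1]=[S:5])cc1`? C9 bears a hydrogen and the aryl ring, whose ester group stands para to it. C9 also holds S5, and S5 holds the cyano group, with C1 bonded to N7. The third neighbour of C9 is the vinyl group, C6 with its methylene end C8. What has to change? S5-C9 breaks and N7-C8 forms. C9-C6 rises to a double bond, C6-C8 drops to a single bond, C1-N7 drops to a double bond, and C1-S5 rises to a double bond. The reacting atoms form a ring of six atoms at the transition state.

As drawn, from left to right, this step is a [3,3]-sigmatropic rearrangement of an allylic cyanate or thiocyanate to an isocyanate or isothiocyanate.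

What should one expect from the structures alone? The forecaster reasoned that C9 would carry some positive character as the sulfur-carbon bond loosens. The aryl ring should stabilise that position, and the ester group should temper the effect. The forecaster argued that the organised cyclic array and the long, soft bonds should ease the climb. The forecaster expected the step to run downhill, because the carbon-nitrogen bond gained should be stronger than the carbon-sulfur bond lost. Conjugation of the aryl ring with the new double bond should give the product a further push.

Any number needs its terms stated first. What follows is electronic energy at ωB97M-V/def2-TZVP on geometries from B3LYP-D3(BJ)/def2-SVP in the gas phase wherever nothing else is named, with each barrier counted from the reactant at its lowest located minimum.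

How high is the saddle point, then? The calculation gives a barrier of 22.8 kcal/mol in electronic energy above the reactant at its lowest located minimum at ωB97M-V/def2-TZVP//B3LYP-D3(BJ)/def2-SVP in the gas phase. The blind forecast of 24.0 kcal/mol for the barrier in electronic energy above the reactant at its lowest located minimum at ωB97M-V/def2-TZVP//B3LYP-D3(BJ)/def2-SVP in the gas phase came out 1.2 kcal/mol too high, which counts as a hit.

Is a bare electronic figure enough? Adding the vibrational ground state brings a barrier of 22.7 kcal/mol in electronic energy with zero-point energy above the reactant at its lowest located minimum at ωB97M-V/def2-TZVP//B3LYP-D3(BJ)/def2-SVP in the gas phase. Thermal terms bring a barrier of 22.1 kcal/mol in enthalpy above the reactant at its lowest located minimum at ωB97M-V/def2-TZVP//B3LYP-D3(BJ)/def2-SVP in the gas phase. What remains to be asked of the entropy? The harmonic treatment yields a barrier of 23.6 kcal/mol in free energy (harmonic, 1 atm) above the reactant at its lowest located minimum at ωB97M-V/def2-TZVP//B3LYP-D3(BJ)/def2-SVP in the gas phase.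

Can soft vibrations be trusted as harmonic? The treatment of low modes after Grimme gives each vibration an entropy between that of a harmonic oscillator and that of a free rotor, closer to the rotor the softer the vibration, and it leaves zero-point energy and enthalpy harmonic. This treatment yields a barrier of 23.3 kcal/mol in free energy (low modes after Grimme, 1 atm) above the reactant at its lowest located minimum at ωB97M-V/def2-TZVP//B3LYP-D3(BJ)/def2-SVP in the gas phase.

The standard state is the remaining question. The harmonic treatment then comes to a barrier of 23.6 kcal/mol in free energy (harmonic, 1 M) above the reactant at its lowest located minimum at ωB97M-V/def2-TZVP//B3LYP-D3(BJ)/def2-SVP in the gas phase. The treatment of low modes comes to a barrier of 23.3 kcal/mol in free energy (low modes after Grimme, 1 M) above the reactant at its lowest located minimum at ωB97M-V/def2-TZVP//B3LYP-D3(BJ)/def2-SVP in the gas phase.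

Where does the step lead? The path shows a -7.2 kcal/mol reaction energy in electronic energy between the minima at the two ends of the path at ωB97M-V/def2-TZVP//B3LYP-D3(BJ)/def2-SVP in the gas phase. The geometry level shows a -16.4 kcal/mol reaction energy in electronic energy between the minima at the two ends of the path at B3LYP-D3(BJ)/def2-SVP in the gas phase. The two sides show a -7.9 kcal/mol reaction energy in electronic energy between the separate, relaxed molecules of the two sides at ωB97M-V/def2-TZVP//B3LYP-D3(BJ)/def2-SVP in the gas phase. The blind forecast of -10.0 kcal/mol for the reaction energy in electronic energy between the separate, relaxed molecules of the two sides at ωB97M-V/def2-TZVP//B3LYP-D3(BJ)/def2-SVP in the gas phase came out 2.1 kcal/mol too low.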